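Two new bonds have to be made when the azide `N#CC[N:3]=[N+:9]=[N-:8]` meets the alkene `C[C:4](C1CCC1)=[CH2:7]`: each runs from an end nitrogen of the azide, N3 or N8, to one carbon of the double bond, C4 or C7. No bond has to break outright as drawn. C7-C4 drops to a single bond, and N3-N9 drops to a single bond. The two new bonds then close a ring of five atoms, N3, N9, N8, C4 and C7, and the drawn ring carries no formal charge, while the azide as drawn has a positive charge on N9 and a negative charge on N8.

The azide differs at its two ends: N3 carries the cyanomethyl group, N8 carries no substituent, and N9 stands in the centre between them. The alkene differs at its ends too: C4 carries a methyl group and a cyclobutyl ring, and C7 is a methylene end. Two pairings are open, and they make the fork.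

In the substituted carbon at terminal nitrogen path, drawn as `N#CC[N:3]=[N+:9]=[N-:8].C[C:4](C1CCC1)=[CH2:7]>>C[C@:4]1(C2CCC2)[N:8]=[N:9][N:3](CC#N)[CH2:7]1`, N3-C7 and N8-C4 form, and the product is `C[C@@]1(C2CCC2)CN(CC#N)N=N1`. In the substituted carbon at substituted nitrogen path, drawn as `N#CC[N:3]=[N+:9]=[N-:8].C[C:4](C1CCC1)=[CH2:7]>>C[C@@:4]1(C2CCC2)[N:3](CC#N)[N:9]=[N:8][CH2:7]1`, N3-C4 and N8-C7 form, and the product is `C[C@:4]1(C2CCC2)[CH2:7][N:8]=[N:9][N:3]1CC#N`. In `C[C@:4]1(C2CCC2)[CH2:7][N:8]=[N:9][N:3]1CC#N` the ring holds N3 and C4 as direct neighbours; in `C[C@@:4]1(C2CCC2)[CH2:7][N:3](CC#N)[N:9]=[N:8]1` C7 stands between them. The drawn changes in C7-C4 and N3-N9 belong to both paths, and what differs is the pair of new bonds alone.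

Bond orders will follow the new bonds along each path. By bond order is meant the Wiberg bond order in the IAO basis, at B3LYP-D3(BJ)/def2-SVP. At the transition state the reacting atoms form a ring of five atoms on both paths. How far has each new bond come at that point, do the two new bonds of a path keep pace, and how high is each barrier?

Take the bonds of `C[C@@:4]1(C2CCC2)[CH2:7][N:3](CC#N)[N:9]=[N:8]1`: N3-C7 stands at 32% of its change in bond order at the transition state of the substituted carbon at terminal nitrogen path, and N8-C4 stands at 33% of its change in bond order. Now the bonds of `C[C@:4]1(C2CCC2)[CH2:7][N:8]=[N:9][N:3]1CC#N`: N3-C4 stands at 27% of its change in bond order at the transition state of the substituted carbon at substituted nitrogen path, and N8-C7 stands at 38% of its change in bond order.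

The next question is the height of each saddle point. What follows is electronic energy at ωB97M-V/def2-TZVP on geometries from B3LYP-D3(BJ)/def2-SVP in the gas phase, with each barrier counted from the separated molecules, wherever nothing else is named. With the two paths set side by side, the barrier in electronic energy above the separated molecules at ωB97M-V/def2-TZVP//B3LYP-D3(BJ)/def2-SVP in the gas phase on the substituted carbon at terminal nitrogen path, 18.9 kcal/mol, and that on the substituted carbon at substituted nitrogen path, 18.0 kcal/mol, are about the same. As a single gap, the barrier in electronic energy above the separated molecules at ωB97M-V/def2-TZVP//B3LYP-D3(BJ)/def2-SVP in the gas phase of the substituted carbon at substituted nitrogen path and that of the substituted carbon at terminal nitrogen path lie 0.9 kcal/mol apart, which counts as about the same. For the verdict, the substituted carbon at substituted nitrogen path and the substituted carbon at terminal nitrogen path lie too close to name a winner.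

What then tells the two transition states apart? Their place along the reaction path is one question. The transition state is early in both paths. The share of bond change is a second question. The mean share of their change in bond order that the two forming bonds have made at the transition state of the substituted carbon at terminal nitrogen path, 33%, and that at the transition state of the substituted carbon at substituted nitrogen path, 33%, are about the same. The balance between the two new bonds of each path is a third question. The synchronicity at the transition state of the substituted carbon at terminal nitrogen path, 0.98, is larger than that at the transition state of the substituted carbon at substituted nitrogen path, 0.82.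

The products come next: the ring atoms are the same in both, and the substituents stand in different places. The reaction energy in electronic energy between the separate, relaxed molecules of the two sides at ωB97M-V/def2-TZVP//B3LYP-D3(BJ)/def2-SVP in the gas phase on the substituted carbon at substituted nitrogen path, -33.5 kcal/mol, is higher than that on the substituted carbon at terminal nitrogen path, -36.3 kcal/mol. Last come the barriers at the level of the geometries, for the reader to set beside the pair already given. The barrier in electronic energy above the separated molecules at B3LYP-D3(BJ)/def2-SVP in the gas phase on the substituted carbon at terminal nitrogen path, 12.2 kcal/mol, is higher than that on the substituted carbon at substituted nitrogen path, 10.6 kcal/mol.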